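The forecaster could see the structures, the bonds that change, the level and the medium; it could see no number of the calculation. The drawing is `C[S@:4](=[O:8])[C@:2]1(C2CCCC2)CC[CH2:1]1>>C[S:4][OH:8].C1CCC([C:2]2=[CH:1]CC2)C1`. As drawn, from left to right, this step is a sulfoxide syn elimination. S4 bears a methyl group and O8, and it is bonded to C2. C2 belongs to a four-membered ring and also carries a cyclopentyl group. C1 is the ring neighbour of C2 and bears H1. In this step H1-O8 forms, H1-C1 breaks and C2-S4 breaks, while C1-C2 rises to a double bond and S4-O8 drops to a single bond. The products are `CSO` and `C1=C(C2CCCC2)CC1`, and the four-membered ring stays closed in the second of them.

The forecaster pictured O8 reaching back across a cyclic arrangement to take H1 from C1 in the same motion as the loss of C2-S4. It reasoned that the barrier would depend on how well this geometry could be organised and on the strength of the bonds being broken. The forecaster argued that departure from a tertiary carbon should weaken the carbon-sulfur bond. It also expected a ring hydrogen on C1 to be held close to the sulfinyl group already, so reaching the cyclic arrangement should cost little. Against both points, the forecaster thought that a double bond inside a four-membered ring would make itself felt as the new pi bond began to form. It concluded that these effects would roughly cancel, and it judged the barrier from that balance. For the geometry, the forecaster expected the hydrogen to stand roughly midway in its transfer. It pictured H1-C1 as clearly stretched, and it expected the H1-O8 contact to remain somewhat long. The transition state as a whole was thought to be central.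

Now the calculation. The level is M06-2X/def2-TZVP//B3LYP-D3(BJ)/def2-SVP in the gas phase, the energies are given in electronic energy and a barrier is counted from the minimum at the reactant end of the path, unless something else is named. For this step the calculation gives a 36.9 kcal/mol barrier above the minimum at the reactant end of the path, in electronic energy at M06-2X/def2-TZVP//B3LYP-D3(BJ)/def2-SVP in the gas phase. The blind forecast of 33.0 kcal/mol for the barrier in electronic energy above the minimum at the reactant end of the path at M06-2X/def2-TZVP//B3LYP-D3(BJ)/def2-SVP in the gas phase came out 3.9 kcal/mol too low. The overall step comes with a reaction energy of 14.6 kcal/mol between the minima at the two ends of the path, in electronic energy at M06-2X/def2-TZVP//B3LYP-D3(BJ)/def2-SVP in the gas phase.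

The saddle point between the two ends has a single imaginary frequency of 1045i cm-1. Of the stretching of the three forming and breaking bonds in the imaginary mode, H1-O8 makes up 53%, and of the stretching of the three forming and breaking bonds in the imaginary mode, H1-C1 makes up 47%. For the third bond, of the stretching of the three forming and breaking bonds in the imaginary mode, C2-S4 makes up 0%. The geometry of the hydrogen transfer comes next. The bond that breaks begins with an H1-C1 distance of 1.10 Å at the reactant end of the path, and the optimised saddle point has an H1-C1 distance of 1.32 Å at the transition state. The forecast of 1.36 Å for H1-C1 came out 0.04 Å too long, which counts as a hit. The bond that forms ends with an H1-O8 distance of 0.98 Å at the product end of the path, and its partner value is an H1-O8 distance of 1.28 Å at the transition state. The forecast of 1.28 Å for H1-O8 came out exactly right, which counts as a hit. The carbon-sulfur bond begins with a C2-S4 distance of 1.87 Å at the reactant end of the path and reaches a C2-S4 distance of 2.51 Å at the transition state. The four atoms around the new double bond show an angle H1-C1-C2-S4 of 2° at the transition state.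

Bond orders are Wiberg bond orders in the IAO basis and charges are IAO charges, at B3LYP-D3(BJ)/def2-SVP. On sulfur, the reactant end has S4 with a charge of 1.01 e at the reactant end of the path, and the saddle point has S4 with a charge of 0.57 e at the transition state. On oxygen, the same two points give O8 with a charge of -0.89 e at the reactant end of the path and O8 with a charge of -0.70 e at the transition state. The migrating atom goes from H1 with a charge of 0.14 e at the reactant end of the path to H1 with a charge of 0.23 e at the transition state.

The bond orders at the saddle point give H1-C1 with a bond order of 0.48, H1-O8 with a bond order of 0.41 and C2-S4 with a bond order of 0.34. The ring bond between the two alkene carbons appears as C1-C2 with a bond order of 1.32. Along the path the bonds change in one stage, and along the path H1-C1 and H1-O8 change together. H1-C1 has covered 51% of the way to its product bond order at the transition state, and H1-O8 has covered 49% of the way to its product bond order. H1-C1 and H1-O8 are about equally far along at the transition state. For the carbon-sulfur bond, C2-S4 has covered 59% of the way to its product bond order at the transition state. Over the whole step, the three forming and breaking bonds have made 53% of their change in bond order on average, with a synchronicity of 0.94 at the transition state. The blind forecast that the transition state would be central holds: the transition state is central.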